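The forecaster thought of sulfur dioxide leaving a five-membered ring in a single event. The ring of `O=[S:9]1(=O)[CH2:3][CH:6]=[CH:5][C@H:1]1F` holds S9, C3, C6, C5 and C1, with two oxygens on S9 and a double bond between C5 and C6. C1 carries the fluorine and one hydrogen, C3 is a methylene group, and both of these carbons are bonded to S9. In the step, C3-S9 and C1-S9 break, and `O=S=O` departs. The chain `[CH2:3]=[CH:6]/[CH:5]=[CH:1]/F` remains: C3-C6 and C5-C1 each rise to a double bond, and C6-C5 drops to a single bond.

The forecaster reasoned that the two carbon-sulfur bonds would break in one event and that the barrier would have to pay for both. It argued that fluorine on C1 should make C1-S9 the bond more willing to stretch, because its lone pairs could donate into the forming vinyl fluoride. It expected C1-S9 to be noticeably longer than C3-S9 at the saddle point, and it expected C3-S9 to remain partly bonded. The forecaster judged that this help from fluorine would trim the barrier slightly. It concluded that the step should have a central transition state.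

In the calculation the path opens with C3-S9 measuring 1.84 Å at the reactant end of the path and C1-S9 measuring 1.87 Å. The optimised saddle point has C3-S9 measuring 2.14 Å at the transition state. The forecast of 2.20 Å for C3-S9 was 0.06 Å too long, which counts as a hit. The other carbon-sulfur bond shows C1-S9 measuring 2.42 Å. The forecast of 2.45 Å for C1-S9 was 0.03 Å too long, which counts as a hit. Set side by side, C3-S9 at the transition state, 2.14 Å, is shorter than C1-S9, 2.42 Å.

The energy of the step comes next. For all that follows, barriers are counted from the reactant at its lowest located minimum; unless something else is named they are given in electronic energy, in the gas phase, at ωB97M-V/def2-TZVP//B3LYP-D3(BJ)/def2-SVP. The overall balance of the step comes to a reaction energy of 11.2 kcal/mol in electronic energy between the separate, relaxed molecules of the two sides at ωB97M-V/def2-TZVP//B3LYP-D3(BJ)/def2-SVP in the gas phase. The climb to the saddle point comes out as a 29.2 kcal/mol barrier in electronic energy above the reactant at its lowest located minimum at ωB97M-V/def2-TZVP//B3LYP-D3(BJ)/def2-SVP in the gas phase. The blind forecast of 34.0 kcal/mol for the barrier in electronic energy above the reactant at its lowest located minimum at ωB97M-V/def2-TZVP//B3LYP-D3(BJ)/def2-SVP in the gas phase was 4.8 kcal/mol too high.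

The path runs in one stage. Bond orders are Wiberg bond orders in the IAO basis and charges are IAO charges, at B3LYP-D3(BJ)/def2-SVP. On sulfur, the calculation sets S9 with a charge of 1.89 e at the reactant end of the path beside S9 with a charge of 1.53 e at the transition state. The fluorinated carbon has C1 with a charge of -0.01 e at the reactant end of the path and then C1 with a charge of 0.12 e at the transition state. At the methylene carbon the pair is C3 with a charge of -0.45 e at the reactant end of the path and C3 with a charge of -0.37 e at the transition state. The carbon skeleton is the next place to look, and its three bonds appear with a bond order of 1.30 for C3-C6, a bond order of 1.34 for C5-C1 and a bond order of 1.53 for C6-C5. The two carbon-sulfur bonds carry a bond order of 0.45 for C3-S9 and a bond order of 0.29 for C1-S9.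

How far have these two bonds come? C3-S9 has made 41% of its change in bond order, and C1-S9 has made 58% of its change in bond order. On average the two breaking bonds stand at 50% of their change in bond order. The step as a whole has a synchronicity of 0.82 at the transition state. The blind forecast that the transition state would be central holds: this is a central transition state.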